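`CC(=O)/[CH:5]=[N+:7](/C)[O-:9].C=CC[CH:3]=[CH2:2]`

At the saddle point of this step the reacting atoms form a ring of five, C5, N7, O9, C3 and C2, labelled in `CC(=O)/[CH:5]=[N+:7](/C)[O-:9].C=CC[CH:3]=[CH2:2]>>C=CC[C@@H:3]1[O:9][N:7](C)[C@H:5](C(C)=O)[CH2:2]1`. As drawn, from left to right, this step is a 1,3-dipolar cycloaddition of a nitrone to an alkene. Read from the drawing, two bonds form, C5-C2 and O9-C3. C5-N7 drops to a single bond, and C2-C3 drops to a single bond. The allyl group on C3 and the carbonyl group on C5 stand unchanged on both sides. This saddle point is exo, with the carbonyl group on C5 s-trans to the reacting C5-N7 double bond.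

What has to be known before a barrier can be read at all? The level behind it. The saddle point and the minima on both sides were optimised at B3LYP-D3(BJ)/def2-SVP in the gas phase, and every other level here is a single point on those geometries. Unless the sentence names something else, read every energy as electronic energy at B3LYP-D3(BJ)/def2-SVP in the gas phase and every barrier as measured from the separated molecules.

How high is the barrier there? The calculation finds a barrier of 7.7 kcal/mol in electronic energy above the separated molecules at B3LYP-D3(BJ)/def2-SVP in the gas phase. What energy lies between the two sides? The step comes with a reaction energy of -31.0 kcal/mol in electronic energy between the separate, relaxed molecules of the two sides at B3LYP-D3(BJ)/def2-SVP in the gas phase.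

Does another basis set move that barrier? Take the basis sets one after another, with the density functional of the optimisation held. The first single point brings a barrier of 7.4 kcal/mol in electronic energy above the separated molecules at B3LYP-D3(BJ)/6-31G(d)//B3LYP-D3(BJ)/def2-SVP in the gas phase, and beside it stands a reaction energy of -32.4 kcal/mol in electronic energy between the separate, relaxed molecules of the two sides at B3LYP-D3(BJ)/6-31G(d)//B3LYP-D3(BJ)/def2-SVP in the gas phase. What is the shift against the geometry's own level? With B3LYP-D3(BJ)/def2-SVP as the reference, B3LYP-D3(BJ)/6-31G(d)//B3LYP-D3(BJ)/def2-SVP moves the barrier, counted from the separated molecules, by no more than 0.3 kcal/mol, in electronic energy in the gas phase: the two values count as about the same. The next basis set yields a barrier of 12.1 kcal/mol in electronic energy above the separated molecules at B3LYP-D3(BJ)/def2-TZVP//B3LYP-D3(BJ)/def2-SVP in the gas phase. Beside it stands a reaction energy of -23.8 kcal/mol in electronic energy between the separate, relaxed molecules of the two sides at B3LYP-D3(BJ)/def2-TZVP//B3LYP-D3(BJ)/def2-SVP in the gas phase. How large is that shift? With B3LYP-D3(BJ)/def2-SVP as the reference, B3LYP-D3(BJ)/def2-TZVP//B3LYP-D3(BJ)/def2-SVP gives a barrier, counted from the separated molecules, that is 4.4 kcal/mol higher, in electronic energy in the gas phase.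

Now the other functional, again one basis set after another. The first of these single points brings a barrier of 8.8 kcal/mol in electronic energy above the separated molecules at M06-2X/6-31G(d)//B3LYP-D3(BJ)/def2-SVP in the gas phase, with a reaction energy of -42.4 kcal/mol in electronic energy between the separate, relaxed molecules of the two sides at M06-2X/6-31G(d)//B3LYP-D3(BJ)/def2-SVP in the gas phase. And the shift? With B3LYP-D3(BJ)/def2-SVP as the reference, M06-2X/6-31G(d)//B3LYP-D3(BJ)/def2-SVP gives a barrier, counted from the separated molecules, that is 1.1 kcal/mol higher, in electronic energy in the gas phase. The next single point yields a barrier of 10.6 kcal/mol in electronic energy above the separated molecules at M06-2X/6-311+G(d,p)//B3LYP-D3(BJ)/def2-SVP in the gas phase, beside a reaction energy of -37.1 kcal/mol in electronic energy between the separate, relaxed molecules of the two sides at M06-2X/6-311+G(d,p)//B3LYP-D3(BJ)/def2-SVP in the gas phase. What shift belongs to this level? With B3LYP-D3(BJ)/def2-SVP as the reference, M06-2X/6-311+G(d,p)//B3LYP-D3(BJ)/def2-SVP gives a barrier, counted from the separated molecules, that is 2.9 kcal/mol higher, in electronic energy in the gas phase. The final basis set brings a barrier of 12.8 kcal/mol in electronic energy above the separated molecules at M06-2X/def2-TZVP//B3LYP-D3(BJ)/def2-SVP in the gas phase. Beside it stands a reaction energy of -35.0 kcal/mol in electronic energy between the separate, relaxed molecules of the two sides at M06-2X/def2-TZVP//B3LYP-D3(BJ)/def2-SVP in the gas phase. What remains is the last shift. With B3LYP-D3(BJ)/def2-SVP as the reference, M06-2X/def2-TZVP//B3LYP-D3(BJ)/def2-SVP gives a barrier, counted from the separated molecules, that is 5.1 kcal/mol higher, in electronic energy in the gas phase.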